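Notes for later, starting from the drawing: `C1CCC(/[CH:5]=[CH:2]\[O:3][CH2:8][C:6]#[CH:9])C1>>C1CCC([C@H:5]([CH:9]=[C:6]=[CH2:8])[CH:2]=[O:3])C1`. C5 carries a cyclopentyl group and one hydrogen, and it is double-bonded to C2. C2 carries one hydrogen and O3, so this alkene is an enol ether, with the oxygen on one end and the cyclopentyl group on the other. O3 links on to C8, a methylene carbon. C8 is attached to C6, which is triple-bonded to C9. C9 is the terminal alkyne carbon and bears one hydrogen; C6 bears none. The cyclopentyl group is a five-membered ring of carbons, and none of its bonds changes.

As drawn, from left to right, this step is a propargyl Claisen-type [3,3]-sigmatropic rearrangement to an allene.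

Six bonds change, all along one chain of atoms: C5, C2, O3, C8, C6, C9. The two ends of that chain are what join: C5-C9 forms. In the middle of the chain, O3-C8 breaks, so the three-carbon unit C8, C6, C9 stays attached to the rest of the molecule through C9 alone. The other four bonds change order: C2-O3 rises to a double bond, C5-C2 drops to a single bond, C8-C6 rises to a double bond, and C6-C9 drops to a double bond. At the saddle point the reacting atoms form a ring of six atoms.

New in the product are three things: an aldehyde, with C2 bearing its hydrogen and O3 as the carbonyl oxygen; an allene over C9, C6 and C8, with C8 as its methylene end; and a stereocentre at C5, drawn with one configuration, bearing hydrogen, the cyclopentyl group, C2 and C9.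

B3LYP-D3(BJ)/def2-SVP, gas phase, for energies, geometries and harmonic frequencies alike; in this class one molecule passes through the saddle point, and both barriers count from the reactant at its lowest located minimum. Vibrations keep half a quantum each even at absolute zero: the zero-point energy; its change on the way to the saddle point goes into the barrier. In electronic energy 26.6 kcal/mol, with zero-point energy 25.0 kcal/mol: this reaction's correction comes to -1.6 kcal/mol. Over 177 counted reactions of the class: a median of -1.8 kcal/mol, -2.0 kcal/mol to -1.1 kcal/mol for four in five. What to try on a further reaction of the class: take off 1.8 kcal/mol, allow a margin of 0.7 kcal/mol; at least four cases in five stayed inside that. For this reaction the median correction gives 24.8 kcal/mol, the computed barrier 25.0 kcal/mol: a gap of 0.2 kcal/mol, inside the margin.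

How often such an estimate holds was counted on some computed cases of the class; for further cases it may hold less often.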